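How high is the barrier when this aryloxide meets bromomethane, and how long are the two changing bonds at the saddle point?

Start with what the forecaster could see, and what it could not. It had the drawn structures, the bonds that change, the level, the medium and the question. It had no number from the calculation. Here is the reaction as drawn: `O=C(c1[c:9](c(ccc1)NC(c1nn(-c2ccc(C#C)cc2)c(=O)cc1C)=O)[O-:1])N(C)C.[CH3:7][Br:8]>>CN(C)C(c1cccc(NC(=O)c2c(cc(n(-c3ccc(C#C)cc3)n2)=O)C)[c:9]1[O:1][CH3:7])=O.[Br-:8]`

What happens here is a displacement of halide from an alkyl halide by an aryloxide.

Read the drawing with care. O1 carries the negative charge and stands on the ring carbon C9. One ring neighbour of C9 bears the dimethylamide group, and the other bears the amide nitrogen. C7 is the methyl carbon, bonded to Br8. Between the two sides, O1-C7 forms and C7-Br8 breaks.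

The forecaster reasoned that the charged oxygen and the polar bromomethane would attract each other strongly. It expected that a small, localized oxygen anion would bring the transition state beneath the separate molecules. The forecaster judged O1 to be a much poorer nucleophile than that. It thought the charge would spread into the ring and that the dimethylamide group would draw on it. The forecaster expected the neighbouring amide nitrogen-hydrogen to stabilize the separated anion through an intramolecular contact. That stabilization should weaken in part as charge moved toward bromine. The large substrate should still gain some attraction at the transition state. The forecaster concluded that the saddle point would lie above the separated molecules and close to them in energy. It pictured C7-Br8 stretched beyond its normal length at the saddle point. It expected O1-C7 to lie beyond its final length there.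

Now for the calculation. OrbMol v2 (a neural network potential) supplied geometries and energies. For the energy that comes next, gas-phase electronic energy is meant, counted from the isolated molecules, unless noted.

The height of the saddle point comes out as an 8.4 kcal/mol barrier. The blind guess of 3.0 kcal/mol for the barrier lay 5.4 kcal/mol too low. One starting conformer underlies the barrier.

One convention is needed for the bonds: the charges and the Wiberg bond orders are those of GFN2-xTB.

Take the new bond to oxygen. The product has O1-C7 measuring 1.43 Å at the path's product end, and the saddle point has O1-C7 of length 2.02 Å at the transition state. The guess of 2.02 Å for O1-C7 was right to the printed digit. In the same picture the calculation finds O1-C7 with a bond order of 0.34 and C9-O1 with a bond order of 1.28.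

That leaves the bond to bromine. The reactant has C7-Br8 of length 1.95 Å at the path's start. The saddle point shows C7-Br8 with a bond order of 0.56 in the transition structure and C7-Br8 measuring 2.39 Å at the saddle. The guess of 2.29 Å for C7-Br8 lay 0.10 Å too short. The potential mimics ωB97M-V/def2-TZVPD.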